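`[Rh+2:5]<-1<-2<-3<-4([O:3]C(C)=[O:2])(<-[cH]5[cH]4[cH-]1[cH]3[cH]25)<-[n:1]1c(c(OC(=O)C)c2c(cccc2)c1-c1[cH:4]cccc1)C(=O)OCC`

Next to the metal I first find the ring nitrogen N1, part of an isoquinoline with an ester on the carbon beside it. An aryl ring hangs from the other carbon beside N1. Here is the step: `[Rh+2:5]<-1<-2<-3<-4([O:3]C(C)=[O:2])(<-[cH]5[cH]4[cH-]1[cH]3[cH]25)<-[n:1]1c(c(OC(=O)C)c2c(cccc2)c1-c1[cH:4]cccc1)C(=O)OCC>>[Rh+2:5]<-1<-2<-3<-4<-5(<-[O:3]=C(C)[OH:2])(<-[cH]6[cH]1[cH]4[cH]3[cH-]62)[c:4]1c(-c2c3ccccc3c(c(C(=O)OCC)[n:1]52)OC(=O)C)cccc1`

In the starting complex Rh5 bears cyclopentadienyl and acetate. At the start C4 is within reach of Rh5, a contact that is not drawn. What happens here is a carbon-hydrogen cleavage at rhodium in which a bound carboxylate takes the hydrogen. By the drawing, Rh5-C4 and H4-O2 form, and C4-H4 breaks. Both energies and geometries were taken from a neural network potential, OrbMol v2. The whole holds a single positive charge in all, and the counterion was left out. I mark the zero with care. The start is the form with one carboxylate arm free, and the cost of getting there from the chelate is not counted.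

The forecaster, given a note on the starting form, the drawing and the kind of step, and no number, reasoned that opening the chelating acetate and turning the aryl ring had largely been paid for before the start. It pictured what remained as a short proton shuttle, with the free oxygen O2 swinging toward H4 while the electron-hungry metal pulled density from C4. It took the unsubstituted cyclopentadienyl ring and the positive charge to keep the metal electron-poor and the contact with the carbon-hydrogen bond strong, and it judged the barrier low. It then raised that estimate a little, for the ester beside N1 and the crowded aryl arrangement added strain as the metallacycle flattened. For the end it weighed a strong rhodium-aryl bond and a neutral acetic acid held through its carbonyl oxygen against the lost anionic acetate donor, and it settled on a modestly downhill change. It placed the saddle late in metal-carbon bonding, with the new bond to rhodium almost formed, the old bond to hydrogen well stretched and the proton about midway between C4 and O2.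

I turn to the calculation. OrbMol v2 aims to copy ωB97M-V/def2-TZVPD; a small network trained at this level on like steps corrected its electronic energies. I take the energies first. The measure is gas-phase electronic energy, from the starting minimum. I read a 9.3 kcal/mol barrier. A single initial conformer lies behind the barrier. The forecast of 7.0 kcal/mol for the barrier was 2.3 kcal/mol too low. The step ends 2.4 kcal/mol below its start. On end minus start the forecaster gave -4.0 kcal/mol, which is 1.6 kcal/mol too low. The electronic energies hold no zero-point energy.

Next I go to the geometry. Rh5-C4 stands at 2.20 Å in the transition state, against 2.55 Å at the start and 2.03 Å at the end. The forecast of 2.14 Å for Rh5-C4 in the transition state came out 0.06 Å too short. C4-H4 is 1.09 Å at the start and 1.35 Å at the saddle point. For C4-H4 at the saddle the forecast stood at 1.36 Å, 0.01 Å too long. H4-O2 moves from 1.30 Å at the saddle point to 0.99 Å at the end. The angle C4-H4-O2 measures 169° at the transition state. Rh5-O3 is 2.03 Å at the start, 2.08 Å at the saddle and 2.14 Å at the end. The angle O3-Rh5-C4 is 101° at the transition state. The angle N1-Rh5-C4 is 78° in the transition structure and 78° at the end.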